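The forecaster had the structures, the bond that changes, the level and the medium. It had no number from the calculation: no energy, no length, no charge. I start where it started, with the step as drawn: `CC(C)c1ccc[c:9]([N:3]=[N+:7]=[N-:2])[n:1]1>>CC(C)c1ccc[c:9]2[n:3][n:7][n:2][n:1]12`.

The step drawn here, read from left to right, is an azide-tetrazole ring closure.

I read the left side. It has a six-membered ring with one nitrogen and an isopropyl group. The ring nitrogen is N1. Its neighbour C9 carries the azide group through N3. N7 stands in the middle of that chain, and N2 stands at its end. The isopropyl group sits on the other carbon next to N1. I read the right side. One bond forms, N1-N2. No bond is drawn as breaking. The drawn product has a five-membered ring fused to the six-membered one.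

Now the forecast. The forecaster reasoned that the azide would have to bend toward N1. The forecaster judged that this bending would be the main cost. The forecaster thought that the new ring would bring its stabilization only late on the path. The forecaster assumed that the barrier would stay close to that of the parent without the isopropyl group, since the effects of that group on N1 should roughly cancel. A single figure for the barrier was expected from these costs. For the N1-N2 contact the forecaster pictured a distance partway between a nonbonded contact and a tetrazole bond. The azide should already be noticeably bent at that point. The forecaster concluded that the structure would be central along the path.

I turn to the calculation. Here the level is ωB97M-V/def2-TZVP//B3LYP-D3(BJ)/def2-SVP in the gas phase, energies are told in electronic energy and a barrier is measured from the minimum at the reactant end of the path, save where something else is named.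

What does closing the ring pay overall? The calculation gives a reaction energy of -4.7 kcal/mol at ωB97M-V/def2-TZVP//B3LYP-D3(BJ)/def2-SVP in the gas phase, in electronic energy, between the minima at the two ends of the path.

How does the path run? The path has a single stage.

How high is the climb? I check the surroundings before the main figure. Going from the gas phase to a conductor-like polarizable continuum model of acetonitrile at B3LYP-D3(BJ)/def2-SVP, in electronic energy, lowers the barrier, counted from the reactant at its lowest located minimum, by 1.3 kcal/mol, and going from the gas phase to the SMD (solvation model based on density) continuum model of acetonitrile at B3LYP-D3(BJ)/def2-SVP, in electronic energy, lowers the barrier, counted from the reactant at its lowest located minimum, by 2.1 kcal/mol. Going from the gas phase to a conductor-like polarizable continuum model of toluene at B3LYP-D3(BJ)/def2-SVP, in electronic energy, moves the barrier, counted from the reactant at its lowest located minimum, by 0.7 kcal/mol: the two values count as about the same, and going from the gas phase to the SMD (solvation model based on density) continuum model of toluene at B3LYP-D3(BJ)/def2-SVP, in electronic energy, lowers the barrier, counted from the reactant at its lowest located minimum, by 1.3 kcal/mol.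

Now the barrier itself, method by method. On the geometries optimised at B3LYP-D3(BJ)/def2-SVP, the saddle point's and those of the minima on both sides, the barrier in electronic energy above the minimum at the reactant end of the path in the gas phase comes to 19.5 kcal/mol at B3LYP-D3(BJ)/def2-SVP, 17.9 kcal/mol at B3LYP/6-31G(d), 21.3 kcal/mol at M06-2X/6-311+G(d,p), 20.9 kcal/mol at ωB97X-D/def2-SVP and 19.3 kcal/mol at ωB97M-V/def2-TZVP. The blind forecast of 22.0 kcal/mol for the barrier in electronic energy above the minimum at the reactant end of the path at ωB97M-V/def2-TZVP//B3LYP-D3(BJ)/def2-SVP in the gas phase lies 2.7 kcal/mol over the calculated value.

Next I take the new bond. The optimised structure of the closed ring has N1-N2 measuring 1.36 Å at the product end of the path. Then comes N1-N2 measuring 2.00 Å at the transition state. The forecast of 2.05 Å for N1-N2 is 0.05 Å longer than the calculated value and counts as a hit.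

By bond order is meant the Wiberg bond order in the IAO basis, by charge the IAO charge, at B3LYP-D3(BJ)/def2-SVP. How far have the bonds come? I find N1-N2 with a bond order of 0.44 at the transition state, C9-N3 with a bond order of 1.17 and N7-N2 with a bond order of 2.09.

The two atoms that join deserve a look of their own. I set a charge of -0.33 e on N1 at the reactant end of the path beside a charge of -0.20 e on N1 at the transition state. Likewise I set a charge of -0.14 e on N2 at the reactant end of the path beside a charge of -0.09 e on N2 at the transition state.

Where does all this leave the saddle point along the path? N1-N2 stands at 36% of its change in bond order. The blind forecast that the transition state would be central does not hold: the saddle point is early.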